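How far along its path does the saddle point lie when this ring gives off dinitrogen, and where does that put the step among others of its kind?

Let us begin with the groups that the drawing places on and next to the reacting atoms, in `CO[C:9]1=[C:2](O[Si](C)(C)C)[CH2:6][N:4]=[N:3][CH2:8]1>>CO[C:9]([C:2](O[Si](C)(C)C)=[CH2:6])=[CH2:8].[N:4]#[N:3]`. C9 carries a methoxy group, bound through its oxygen. C2 carries a trimethylsilyloxy group, also bound through oxygen. These two substituted carbons are neighbours, joined by the double bond C2-C9 of the ring. C6 and C8 are methylene carbons, each with two hydrogens and no other substituent. C6 stands next to C2, and C8 stands next to C9, so each methylene carbon has one of the oxygen-bearing carbons as its neighbour. N3 and N4 carry no substituent at all: each is bound to the other and to one methylene carbon.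

The step drawn here, read from left to right, is a retro-Diels-Alder loss of dinitrogen from a 3,6-dihydropyridazine to a diene.

Now walk round the reactant, `CO[C:9]1=[C:2](O[Si](C)(C)C)[CH2:6][N:4]=[N:3][CH2:8]1`, atom by atom: from C9 to C2, on to C6, to N4, to N3, to C8 and back to C9. That is a ring of six atoms, four carbons and two nitrogens.

Which bonds change? Two bonds break in this step: C6-N4 and C8-N3. Those two cuts free the pair N3 and N4 from the carbon frame. The remaining changes are changes of order between atoms that are already bonded. C6-C2 rises to a double bond. C9-C8 rises to a double bond. C2-C9 drops to a single bond. N3-N4 rises to a triple bond.

Read the products with those changes in mind. The ring is gone, and one fragment is the open-chain diene `[CH2:8]=[C:9](OC)[C:2](=[CH2:6])O[Si](C)(C)C`, its four carbons running C8, C9, C2, C6. C8 and C6 are its two terminal methylene carbons, and C9 and C2 are its inner carbons. The methoxy group stays on C9, and the trimethylsilyloxy group stays on C2. The other fragment, `[N:4]#[N:3]`, is N3 and N4 on their own.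

So two bonds have to go, C6-N4 and C8-N3: how far have they come at the saddle point, and how high does that point stand?

A bond's progress is the share made of its change in Wiberg bond order from end to end of the path; the energies, electronic, in the gas phase, at B3LYP-D3(BJ)/def2-SVP, count from the minimum at the reactant end of the path. This step's barrier is 10.3 kcal/mol and its reaction energy -37.7 kcal/mol. The saddle point has C6-N4 at 1.79 Å (bond order 0.63) and C8-N3 at 1.83 Å (bond order 0.60). On the mean the two breaking bonds have come 37% of their way at the saddle point; the 274 steps of its class computed alike show a median of 38%, eight of ten between 35% and 41%: this step lies inside that span. Cut in two at their median reaction energy, -31.5 kcal/mol, these steps stand so: the more downhill half has its saddle points at a median of 38%, the other half at 39%: within a point of each other: in this class the two halves do not part; this step is of the more downhill half. Its class beside two others computed alike, in the order of their median reaction energies; each gives that median and the median of how far the bonds have come at the saddle points: this step's own class, 274 steps: -31.5 kcal/mol, 38%; 43 steps of the kind a retro-Diels-Alder loss of an alkene from a bicyclooctadiene to an arene: -10.3 kcal/mol, 50%; 54 steps of the kind an ester pyrolysis (syn elimination of an acid from a carboxylic or carbonic ester): +9.6 kcal/mol, 53%. Within 3 points of the median of this step's class: there lie eight of ten or more of its steps, and so much a next step of the class has to allow for.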